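`C1CC(C[S@H+:2][SiH2-:5])C1`

Which bonds have to be made and broken between the named atoms S2, Si5 and H2 in `C1CC(C[S@H+:2][SiH2-:5])C1>>C1CC(C[S:2][SiH3:5])C1`?

As drawn, from left to right, this step is a shift of a hydrogen from sulfur to silicon in the Lewis adduct of a silylene with a single thiol molecule, the second half of the insertion into the S-H bond, computed in the gas phase.

The Si5-H2 bond forms and the S2-H2 bond breaks: H2 passes from S2 to Si5. The reactant, `[SiH2-:5][SH+:2]CC1CCC1`, is one molecule with two formal charges, a positive one on S2 and a negative one on Si5. S2 has three bonds there, to Si5, to H2 and to a methylene carbon, and it is drawn as a stereocentre. Si5 is bonded to S2 and to two hydrogens. The methylene carbon hangs on a four-membered carbon ring. The product, `[SiH3:5][S:2]CC1CCC1`, is neutral, with no formal charge on any atom. S2 has two bonds in it, to the methylene carbon and to Si5, and the stereocentre is gone. Si5 bears three hydrogens, the former H2 among them, as a silyl group on sulfur.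

Both levels are run on one set of geometries, from B3LYP-D3(BJ)/def2-SVP; the energies are electronic, in the gas phase; by reaction energy is meant the difference between the reactant and the product, each at its lowest located minimum. From B3LYP-D3(BJ)/def2-SVP to ωB97M-V/def2-TZVP this step's reaction energy goes from -42.4 kcal/mol to -43.9 kcal/mol: a shift of -1.5 kcal/mol. Over 141 counted steps of this class, the median shift is -1.7 kcal/mol, with eight of ten between -2.5 kcal/mol and -0.9 kcal/mol; this step is among those counted and lies inside that span. For a further step in this class, the estimate of the reaction energy at ωB97M-V/def2-TZVP is the value at B3LYP-D3(BJ)/def2-SVP less 1.7 kcal/mol, usually to within 0.8 kcal/mol, that span's farthest reach from its median; what the margin covers is the shift's spread among the counted steps, not the error of either level. On this step: -42.4 kcal/mol less 1.7 kcal/mol gives -44.1 kcal/mol; the value computed at ωB97M-V/def2-TZVP is -43.9 kcal/mol; the difference, 0.2 kcal/mol, is inside the margin; if the 1.7 kcal/mol is left out, the gap comes to 1.5 kcal/mol.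

How often such an estimate holds was counted on some computed cases of the class; for further cases it may hold less often.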